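Read from the left side of `C/[C:7](=N/N)[O:1][CH:3]=[CH2:4]>>C/[C:7](=N/N)[CH2:4][CH:3]=[O:1]`, C7 bears a methyl group and a double bond to a nitrogen that carries an amino group, and O1 joins C7 to a vinyl group made of C3 and C4.

A carbon-carbon bond forms, a carbon-oxygen bond breaks, a carbon-oxygen single bond becomes a double bond and a carbon-carbon double bond becomes a single bond: this pattern the step shares with the other members of its class, steps that start from one molecule, all from a public data set, all recomputed alike. The class takes in which changing bonds share an atom and leaves out all else in a structure; in size the members go up to 10 non-hydrogen atoms.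

What is the starting molecule? `[CH2:4]=[CH:3][O:1]/[C:7](C)=N\N` is an open chain with an oxygen bridge between two carbons, each of them part of a double bond. C3 bears one hydrogen, C4 is a methylene end with two hydrogens, and C7 bears none.

Which bonds change? C7-O1 breaks and C7-C4 forms. C3-O1 rises to a double bond, and C3-C4 drops to a single bond. At the saddle point the reacting atoms C7, O1, C3 and C4 form a ring of four atoms.

What is new in the product? No atom enters or leaves, and `C/[C:7]([CH2:4][CH:3]=[O:1])=N/N` is an isomer of the starting molecule. It is an aldehyde, with O1 as the carbonyl oxygen on C3. C4 is now a methylene bridge between C3 and C7, and C7 bears carbon where it bore oxygen.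

Geometries from B3LYP-D3(BJ)/def2-SVP; on them electronic energies in the gas phase, barriers from the minimum at the reactant end of the path. 54.9 kcal/mol at B3LYP-D3(BJ)/def2-SVP, 58.5 kcal/mol at ωB97M-V/def2-TZVP: this step's barrier moves by +3.6 kcal/mol between the two. Eight of ten of the 82 steps of its class computed alike show a move between -0.2 kcal/mol and +2.8 kcal/mol, with a median of +1.4 kcal/mol: this step lies over the upper end of that span. The class moves by +1.4 kcal/mol in the median, by less than its allowance; on a single step the median may help or not; for a next step computed alike expect the barrier at ωB97M-V/def2-TZVP within 1.6 kcal/mol of its barrier at B3LYP-D3(BJ)/def2-SVP plus the class's median: the sum lay that near in eight of ten or more of the steps counted. Two distances for this step: 3.6 kcal/mol between its barriers at B3LYP-D3(BJ)/def2-SVP and at ωB97M-V/def2-TZVP as they stand, 2.2 kcal/mol once the median is added (56.3 kcal/mol): the latter is outside the allowance. The 82 steps counted include this step.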